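Notes to self, starting from what sits at the reacting atoms. On one side stands `Cl[C:4]([CH:6]=[C:9]=[O:3])=[O:1]`: C4 is the acid chloride carbon, with chlorine on it and O1 as its carbonyl oxygen, and C9 is the ketene carbon, with C6 between the two and one hydrogen on C6. On the other side stands `FC(F)(F)/[N:7]=[CH:5]/c1ccccc1`: the imine nitrogen N7 carries a trifluoromethyl group, and the imine carbon C5 carries a phenyl ring and one hydrogen. The product side is `FC(F)(F)[N:7]1[C:9](=[O:3])[CH:6]=[C:4](Cl)[O:1][C@H:5]1c1ccccc1`, a single molecule.

As drawn, from left to right, this step is a [4+2] cycloaddition of an alpha-oxoketene with an imine to a 2,3-dihydro-1,3-oxazin-4-one.

Two bonds form, each between the two partners. O1-C5 joins the carbonyl oxygen of the acid chloride end to the imine carbon, and C9-N7 joins the imine nitrogen to the ketene carbon. C5-N7 drops to a single bond. O1-C4 and C6-C9 each drop to a single bond. C4-C6 rises to a double bond. The product holds a six-membered ring with oxygen and nitrogen in it. The acid chloride and the ketene are gone from the drawing: C4 is now an alkene carbon with chlorine on it, and C9 is an amide carbonyl carbon whose nitrogen is N7. C5, once a doubly bonded imine carbon, is a stereocentre in the product, drawn as one configuration.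

The geometries, the harmonic frequencies and the energies all come from one level, B3LYP-D3(BJ)/def2-SVP in the gas phase; throughout this class two molecules become one; each reaction energy is the difference between the separate, relaxed molecules of the two sides: what the product side has, less what the reactant side has; each species counts as an ideal gas at 1 atm, 298.15 K. In electronic energy the reaction energy is -20.5 kcal/mol, in free energy -1.4 kcal/mol: this step's correction comes to +19.1 kcal/mol. Two molecules end as one, so free motion has turned into vibration: the entropy term alone comes to +15.8 kcal/mol; zero-point energy and thermal enthalpy make up the other +3.3 kcal/mol of the correction. Whatever the class, over 22,021 computed steps in which two molecules become one, the largest with 28 non-hydrogen atoms, the middle one of the corrections is +18.1 kcal/mol; four in five stay between +16.1 kcal/mol and +19.7 kcal/mol; without a class to go by, the estimate is the electronic reaction energy plus 18.1 kcal/mol, give or take 2.0 kcal/mol. The margin is too narrow for some kinds of joining, though, whose correction is only about 15 kcal/mol. In this class by itself 40 steps are counted: a median correction of +20.2 kcal/mol, with four in five from +19.5 kcal/mol to +21.1 kcal/mol; the step told here stands under that range. The finer rule puts the reaction energy in free energy of a further step of the class at its electronic reaction energy plus 20.2 kcal/mol, margin 0.9 kcal/mol, that range's farthest reach from its median; the two margins come from how far the corrections scatter; the error of the level itself is in neither. Here the rule by the count of molecules yields -2.4 kcal/mol and the calculation -1.4 kcal/mol: a gap of 1.0 kcal/mol, inside that rule's margin of 2.0 kcal/mol. The class's rule, worked likewise: -20.5 kcal/mol plus 20.2 kcal/mol gives -0.3 kcal/mol, 1.1 kcal/mol from the computed -1.4 kcal/mol, outside the class's margin of 0.9 kcal/mol; of the two the rule by the count of molecules lands nearer.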